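Student: How high is the barrier when the hydrogen of `CCn1ccnc1` moves from the side chain onto the ring, and what does the saddle point look like?

Let us begin with what the forecaster could see and what it could not. It had the two drawn structures, `C[CH2:9][n:8]1[cH:4][n:1][cH:10][cH:7]1` and `C[CH-:9][N+:8]1=[CH:7][CH:10]=[N:1][CH2:4]1`, the list of bonds that change, and the method to be used. It saw no energy, no distance and no bond order from the calculation.

From the drawings anyone can read the following. H9 starts on C9, the carbon of the ethyl group that is attached to N8. It ends on C4, the ring carbon that stands between N8 and N1. C9-H9 breaks and C4-H9 forms. C9 and C4 are both bonded to N8, so H9 crosses over that one atom, and C9, N8, C4 and H9 make up the four-membered ring of the transition state. In the product as drawn, C4 carries two hydrogens, N8 bears a formal positive charge and C9 a formal negative one.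

The forecaster reasoned that a hydrogen shared between two carbons in so tight a ring should be costly in itself. It expected the price to grow further because the ring's cyclic conjugation would be given up and because separated charges would be created with no medium around them. The forecaster concluded that the product should lie high above the reactant and that the barrier should lie higher still. From so unfavourable a reaction energy it inferred that the saddle point should look like the product. H9 was expected to stand closer to C4 than to C9, with both contacts stretched beyond an ordinary bond from carbon to hydrogen.

Now to the calculation, starting with geometry. At the outset the optimised structure has a C9-H9 distance of 1.10 Å at the reactant end of the path. At the saddle point the new contact shows a C4-H9 distance of 1.36 Å at the transition state. On that contact, the forecast of 1.35 Å for C4-H9 came out 0.01 Å too short, which counts as a hit. The old bond to H9 is found with a C9-H9 distance of 1.68 Å. The forecast of 1.45 Å for C9-H9 came out 0.23 Å too short. The motion across the top is marked by a single imaginary frequency of 1620i cm-1.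

Next comes the height, and a convention is needed for it: barriers are counted from the minimum at the reactant end of the path; unless something else is named they are given in electronic energy, in the gas phase, at B3LYP-D3(BJ)/def2-SVP. The climb comes out as a barrier of 95.7 kcal/mol in electronic energy above the minimum at the reactant end of the path at B3LYP-D3(BJ)/def2-SVP in the gas phase. For this height, the blind forecast of 75.0 kcal/mol for the barrier in electronic energy above the minimum at the reactant end of the path at B3LYP-D3(BJ)/def2-SVP in the gas phase came out 20.7 kcal/mol too low. The other side of the hill is described by a reaction energy in electronic energy between the minima at the two ends of the path at B3LYP-D3(BJ)/def2-SVP in the gas phase that comes to 39.7 kcal/mol.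

What remains is how far the two bonds to H9 have come at the top. A word on the quantities used: charges are IAO charges and bond orders are Wiberg bond orders in the IAO basis. The computed saddle point carries a C4-H9 bond order of 0.53 at the transition state and a C9-H9 bond order of 0.37. Set against the two ends of the path, C4-H9 stands at 57% of its change in bond order, and C9-H9 stands at 62% of its change in bond order. The two forming and breaking bonds have made 59% of their change in bond order on average. Regarding the place of the saddle point along the path, the blind forecast that the transition state would be late does not hold: this is a central transition state.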